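The case discussed here starts from `Fc1cccc([C:4]2=[CH:2][CH2:1][C:3](=[O:7])[CH2:9]2)c1`, a five-membered cyclic ketone. Its carbonyl carbon C3 bears O7 and stands between two methylene carbons, C1 and C9. The remaining two ring atoms, C2 and C4, are joined by the ring's carbon-carbon double bond. C2 carries one hydrogen, and C4 carries a fluorophenyl ring with the fluorine meta to the point of attachment. C9 links C3 to the aryl-bearing C4, and C1 links C3 to the hydrogen-bearing C2. The carbonyl group and the ring double bond share no atom, and a methylene carbon stands between them on each side.

The step as drawn is `Fc1cccc([C:4]2=[CH:2][CH2:1][C:3](=[O:7])[CH2:9]2)c1>>[O+:7]#[C-:3].Fc1cccc([C:4]([CH:2]=[CH2:1])=[CH2:9])c1`. Two molecules come out of it: carbon monoxide, `[C-]#[O+]`, and an open-chain diene, `[CH2:1]=[CH:2][C:4](=[CH2:9])c1cccc(F)c1`, which still bears the fluorophenyl ring on C4. No bond of the fluorophenyl ring, and no bond from that ring to C4, changes as drawn.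

Reading across the arrow, C1-C3 breaks and C9-C3 breaks, so the ring opens and C3 departs with O7 as its one partner. The other four ring carbons stay in one chain, in the order C1, C2, C4, C9. C1-C2 rises to a double bond and C4-C9 rises to a double bond, while C2-C4 drops to a single bond. The one double bond of the ring has thus given way to two double bonds at the ends of the chain, where C1 and C9 are now terminal methylene groups. C3-O7 rises to a triple bond, drawn with a formal negative charge on C3 and a formal positive charge on O7. Two bonds break and four change their order, all in this one step. How high is the saddle point that connects the ketone with these two products?

Energies are electronic, at B3LYP-D3(BJ)/def2-SVP; the barrier is counted from the minimum at the reactant end of the path; each number in a solvent rests on single points at the gas-phase geometries and is set against the gas phase; 0.5 kcal/mol or less counts as about the same. For the loss of carbon monoxide from the ketone, the calculation finds a barrier of 54.6 kcal/mol in the gas phase. For acetonitrile, the conductor-like model raises the barrier by 2.4 kcal/mol; SMD raises it by 4.4 kcal/mol. For toluene, the conductor-like model raises the barrier by 1.4 kcal/mol; SMD raises it by 3.4 kcal/mol. Acetonitrile leaves the barrier 1.0 kcal/mol above where toluene leaves it, both in the conductor-like model. The charges are IAO charges. The labelled atoms are the ring carbons C1, C2, C3, C4 and C9 and the carbonyl oxygen O7; at them C1-C3 and C9-C3 break, C1-C2 and C4-C9 rise to double bonds, C3-O7 rises to a triple bond, and C2-C4 drops to a single bond. The labelled atoms bear 0.40 e less charge, whatever its sign, at the transition state than at the reactant end of the path. In every 100 steps computed alike whose labelled atoms bear over 0.10 e less charge, signs aside, at the transition state, acetonitrile in the conductor-like model lowers the barrier in 31, raises it in 33 and leaves it about the same in 36: this step belongs to the 33 with the higher barrier; in SMD acetonitrile raises this step's barrier.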